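`CC[C@@:3]1([Cl:6])[N:5]=[N:2]1`

An ethyl group and a chlorine atom, Cl6, sit on C3, the ring carbon in the reaction as drawn: `CC[C@@:3]1([Cl:6])[N:5]=[N:2]1>>CC[C:3][Cl:6].[N:5]#[N:2]`. As drawn, from left to right, this step is a loss of dinitrogen from a diazirine to a carbene. The reactant is a three-membered ring of one carbon and two nitrogens, with a double bond between the two nitrogens. The ring carbon carries four bonds: one each to N2 and N5, one to the chlorine, and one to the methylene end of the ethyl group. Two bonds break, C3-N5 and C3-N2. No pair of atoms that stands apart in the reactant is bonded in the products. N5 and N2 end up as a separate molecule of dinitrogen, and N5-N2, a double bond in the ring, is drawn there as a triple bond. The other product is the carbene, an open chain of three carbons with C3 at its end, bonded to Cl6 and to the methylene carbon and to nothing else.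

A reaction energy is the difference between the separate, relaxed molecules of the two sides; the energies are electronic, in the gas phase; one set of geometries, optimised at B3LYP-D3(BJ)/def2-SVP, serves both levels. The reaction energy of this step is 14.6 kcal/mol at B3LYP-D3(BJ)/def2-SVP, 7.1 kcal/mol at B3LYP-D3(BJ)/def2-TZVP; that is a shift of -7.5 kcal/mol. Within the class, over 107 counted steps, the median shift is -7.9 kcal/mol and eight of ten fall between -8.5 kcal/mol and -7.2 kcal/mol; among those counted, this step lies inside that span. On a further step of the class, the estimate of the reaction energy at B3LYP-D3(BJ)/def2-TZVP is the value at B3LYP-D3(BJ)/def2-SVP less 7.9 kcal/mol; the margin is 0.7 kcal/mol (how far the span above reaches from its median); it is the shift's spread that the margin measures: how near either level comes to the true value is another matter. Worked on this step, 14.6 kcal/mol less 7.9 kcal/mol makes 6.7 kcal/mol; the value computed at B3LYP-D3(BJ)/def2-TZVP is 7.1 kcal/mol; 0.4 kcal/mol apart, inside the margin.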